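`O[CH:1]1[CH:6]=[CH:5][CH:8]1O`

Look at the ring of four reacting atoms at the saddle point: C1, C6, C5 and C8. Every bond that changes in this step lies between these carbons. Here is the whole step with its labels: `O[CH:1]1[CH:6]=[CH:5][CH:8]1O>>O/[CH:1]=[CH:6]/[CH:5]=[CH:8]/O`.

What do you read off the drawing? The reactant `O[CH:1]1[CH:6]=[CH:5][CH:8]1O` is a ring of four carbons, and C1 and C8 each carry a hydroxyl group. C1-C8 breaks, and with that the ring is open. C1-C6 rises to a double bond. C6-C5 drops to a single bond. C8-C5 rises to a double bond. What remains is the open chain `O/C=C/C=C/O`, with a hydroxyl group at each end. One bond is lost and no new bond forms between atoms that were apart.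

Where do the geometries come from? The saddle point and the minima on both sides of it were optimised at B3LYP-D3(BJ)/def2-SVP in the gas phase. The other two levels are single points on those same geometries. Keep that in mind whenever you meet a barrier in a paper: it is a barrier at some level.

So two questions are open. How high is the barrier at each level? And by how much does the number move when you leave the level of the geometries?

You need a convention for that: energies are given in electronic energy at B3LYP-D3(BJ)/def2-SVP in the gas phase, unless something else is named, and a barrier is counted from the minimum at the reactant end of the path.

Now the barriers, with all three levels side by side. The calculation finds that on the geometries optimised at B3LYP-D3(BJ)/def2-SVP, the saddle point's and those of the minima on both sides, the barrier in electronic energy above the minimum at the reactant end of the path in the gas phase comes to 21.1 kcal/mol at M06-2X/def2-TZVP, 21.6 kcal/mol at ωB97M-V/def2-TZVP and 16.8 kcal/mol at B3LYP-D3(BJ)/def2-SVP.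

What about the energy of the step from end to end? At the level of the geometries the calculation gives a reaction energy of -17.7 kcal/mol in electronic energy between the minima at the two ends of the path at B3LYP-D3(BJ)/def2-SVP in the gas phase. With the next functional it gives a reaction energy of -13.8 kcal/mol in electronic energy between the minima at the two ends of the path at M06-2X/def2-TZVP//B3LYP-D3(BJ)/def2-SVP in the gas phase. With the third it gives a reaction energy of -12.0 kcal/mol in electronic energy between the minima at the two ends of the path at ωB97M-V/def2-TZVP//B3LYP-D3(BJ)/def2-SVP in the gas phase.

Now take the shifts of the barrier, in the same order of levels. For this saddle point the calculation shows that going from B3LYP-D3(BJ)/def2-SVP to M06-2X/def2-TZVP//B3LYP-D3(BJ)/def2-SVP, in electronic energy in the gas phase, raises the barrier, counted from the minimum at the reactant end of the path, by 4.3 kcal/mol. And the third level? There the calculation shows that going from B3LYP-D3(BJ)/def2-SVP to ωB97M-V/def2-TZVP//B3LYP-D3(BJ)/def2-SVP, in electronic energy in the gas phase, raises the barrier, counted from the minimum at the reactant end of the path, by 4.8 kcal/mol.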